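I start with what is drawn. The ring partner is `O=c1o[cH:7][cH:9][cH:1][c:2]1Cl`. Chlorine sits on C2, and C2 is bonded to the ring carbonyl carbon. C7 carries the ring oxygen. The two alkynes are `CC(C)(C)[C:6]#[CH:3]`, with a tert-butyl group, and `c1ccc([C:6]#[CH:3])nc1`, with a 2-pyridyl group. In both, the group stands on C6 and C3 is the terminal carbon. I write out the tert-butyl case: `O=c1o[cH:7][cH:9][cH:1][c:2]1Cl.CC(C)(C)[C:6]#[CH:3]>>CC(C)(C)[C:6]1=[CH:3][C@@H:7]2OC(=O)[C@@:2]1(Cl)[CH:1]=[CH:9]2`. Two bonds form, C2-C6 and C7-C3. C2 must end up bonded to chlorine, the carbonyl carbon, C1 and C6. C1-C9 rises to a double bond, C3-C6 drops from a triple to a double bond, and C1-C2 and C7-C9 drop to single bonds. I commit to this reading: the one change stands directly on an atom that gains a bond, and that atom's new partner carries the chlorine.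

The forecaster reasoned that the flat conjugated 2-pyridyl ring would lower the empty orbitals of the alkyne and improve their match with the filled orbitals of the diene. It expected this ring to stabilise charge at C6 and to meet the chlorine on C2 without trouble. The forecaster thought the tert-butyl group would offer no conjugation and no help with charge at C6. It reasoned that this group would also have to be forced against the chlorine while the quaternary centre was built. The forecaster concluded that the 2-pyridyl member should have the lower barrier and named a figure for the gap.

Barriers are counted from the separated molecules; unless something else is named they are given in electronic energy, in the gas phase, at ωB97M-V/def2-TZVP//B3LYP-D3(BJ)/def2-SVP. The blind forecast that the 2-pyridyl member would have the lower barrier holds: the barrier in electronic energy above the separated molecules at ωB97M-V/def2-TZVP//B3LYP-D3(BJ)/def2-SVP in the gas phase for the tert-butyl member, 24.4 kcal/mol, is higher than that for the 2-pyridyl member, 19.5 kcal/mol. As for the size of the gap, the blind forecast of 5.0 kcal/mol for the gap by which the 2-pyridyl member would lie below the other, both barriers taken in electronic energy above the separated molecules at ωB97M-V/def2-TZVP//B3LYP-D3(BJ)/def2-SVP in the gas phase, came out 0.1 kcal/mol too large, which counts as a hit. I state the effect of the change once in its own terms: the barrier in electronic energy above the separated molecules at ωB97M-V/def2-TZVP//B3LYP-D3(BJ)/def2-SVP in the gas phase of the 2-pyridyl member lies 4.9 kcal/mol below that of the tert-butyl member.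

Now I go to the transition states. By bond order is meant the Wiberg bond order in the IAO basis, by charge the IAO charge, at B3LYP-D3(BJ)/def2-SVP. I take the tert-butyl member and its two new bonds: C7-C3 is further along than C2-C6 at the transition state of the tert-butyl member. Then I take the other member: at the transition state of the 2-pyridyl member, C2-C6 is less advanced than C7-C3. Across the pair, the two members are about the same in the share of its change in bond order that C2-C6 has made, the share of its change in bond order that C7-C3 has made, the charge on C2, the charge on C7 and the charge on C6, all at the transition state. I place both on the path: the transition state is early in both members. I check the terminal alkyne carbon: the charge on C3 at the transition state of the tert-butyl member, -0.23 e, is more negative than that at the transition state of the 2-pyridyl member, -0.20 e.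

Next I ask where the step ends: the reaction energy in electronic energy between the separate, relaxed molecules of the two sides at ωB97M-V/def2-TZVP//B3LYP-D3(BJ)/def2-SVP in the gas phase for the 2-pyridyl member, -38.2 kcal/mol, is lower than that for the tert-butyl member, -35.0 kcal/mol. One last look at the barriers: the barrier in electronic energy above the separated molecules at B3LYP-D3(BJ)/def2-SVP in the gas phase for the tert-butyl member, 17.6 kcal/mol, is higher than that for the 2-pyridyl member, 12.3 kcal/mol.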